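Student: When somebody quotes "the barrier" of a step, which number do they mean?

Tutor: Let us take one step and begin with the bonds that have to be made in it: `[CH2:1]=[N+:2]=[N-:4].C[C:3]#[C:9]c1ccc(C#N)cc1>>C[C:3]1=[C:9](c2ccc(C#N)cc2)[N:4]=[N:2][CH2:1]1`. C1-C3 and N4-C9 are the two new bonds. C1-N2 drops to a single bond. C3-C9, drawn as a triple bond on the left, stands as a double bond on the right. The methyl group stays on C3, and the aryl ring with its cyano group stays on C9. The drawn product holds a ring of five atoms.

The step drawn here, read from left to right, is a 1,3-dipolar cycloaddition of a diazo compound to an alkyne.

Between these two ends lies a saddle point. How high is it? Does its height depend on the kind of energy we count? And what happens when the geometries stay fixed and the level of theory changes?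

We need a convention before any number: what follows is electronic energy at ωB97M-V/def2-TZVP on geometries from B3LYP-D3(BJ)/def2-SVP in the gas phase, with each barrier counted from the complex of the two partners, wherever nothing else is named. Counted that way, the calculation gives a barrier of 21.6 kcal/mol above the complex of the two partners, in electronic energy at ωB97M-V/def2-TZVP//B3LYP-D3(BJ)/def2-SVP in the gas phase. That is our starting point, and now we walk from one kind of energy to the next, at the same saddle point.

With zero-point energy included, the step carries a barrier of 22.3 kcal/mol above the complex of the two partners, in electronic energy with zero-point energy at ωB97M-V/def2-TZVP//B3LYP-D3(BJ)/def2-SVP in the gas phase. Going from electronic energy to electronic energy with zero-point energy at B3LYP-D3(BJ)/def2-SVP in the gas phase moves the barrier, counted from the complex of the two partners, by 0.7 kcal/mol: the two values count as about the same. Enthalpy is the next kind, and here the step has a barrier of 21.0 kcal/mol above the complex of the two partners, in enthalpy at ωB97M-V/def2-TZVP//B3LYP-D3(BJ)/def2-SVP in the gas phase. Going from electronic energy to enthalpy at B3LYP-D3(BJ)/def2-SVP in the gas phase moves the barrier, counted from the complex of the two partners, by 0.6 kcal/mol: the two values count as about the same.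

Free energy comes next, and its harmonic form gives a barrier of 26.0 kcal/mol above the complex of the two partners, in free energy (harmonic, 1 atm) at ωB97M-V/def2-TZVP//B3LYP-D3(BJ)/def2-SVP in the gas phase. Going from electronic energy to free energy (harmonic, 1 atm) at B3LYP-D3(BJ)/def2-SVP in the gas phase raises the barrier, counted from the complex of the two partners, by 4.4 kcal/mol.

The vibrations can also be treated another way. The treatment of low modes after Grimme gives each vibration an entropy between that of a harmonic oscillator and that of a free rotor, closer to the rotor the softer the vibration, while zero-point energy and enthalpy stay harmonic. With that treatment the step has a barrier of 24.3 kcal/mol above the complex of the two partners, in free energy (low modes after Grimme, 1 atm) at ωB97M-V/def2-TZVP//B3LYP-D3(BJ)/def2-SVP in the gas phase. Going from electronic energy to free energy (low modes after Grimme, 1 atm) at B3LYP-D3(BJ)/def2-SVP in the gas phase raises the barrier, counted from the complex of the two partners, by 2.7 kcal/mol.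

Now the standard state. The harmonic treatment on the molar standard state gives a barrier of 26.0 kcal/mol above the complex of the two partners, in free energy (harmonic, 1 M) at ωB97M-V/def2-TZVP//B3LYP-D3(BJ)/def2-SVP in the gas phase. The treatment of low modes on that same standard state gives a barrier of 24.3 kcal/mol above the complex of the two partners, in free energy (low modes after Grimme, 1 M) at ωB97M-V/def2-TZVP//B3LYP-D3(BJ)/def2-SVP in the gas phase.

Let us turn to the level of theory, with the structures held as they are. One set of structures, the saddle point and the minima on both sides as optimised at B3LYP-D3(BJ)/def2-SVP, gives a barrier in electronic energy above the complex of the two partners in the gas phase of 19.1 kcal/mol at B3LYP-D3(BJ)/def2-SVP, 19.4 kcal/mol at B3LYP/6-31G(d), 18.0 kcal/mol at PBE0-D3(BJ)/def2-SVP and 21.6 kcal/mol at ωB97M-V/def2-TZVP. Set against the level of the geometries, the other two read like this. First, in electronic energy in the gas phase, the change from B3LYP-D3(BJ)/def2-SVP to B3LYP/6-31G(d)//B3LYP-D3(BJ)/def2-SVP moves the barrier, counted from the complex of the two partners, by 0.3 kcal/mol: the two values count as about the same. Second, in electronic energy in the gas phase, the change from B3LYP-D3(BJ)/def2-SVP to PBE0-D3(BJ)/def2-SVP//B3LYP-D3(BJ)/def2-SVP lowers the barrier, counted from the complex of the two partners, by 1.1 kcal/mol.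

And where does the step lead?

The path has a -47.7 kcal/mol reaction energy between the minima at the two ends of the path, in electronic energy at B3LYP-D3(BJ)/def2-SVP in the gas phase.

The path also has a -51.3 kcal/mol reaction energy between the minima at the two ends of the path, in electronic energy at ωB97M-V/def2-TZVP//B3LYP-D3(BJ)/def2-SVP in the gas phase.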